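Read the groups at the reacting atoms off the reaction as drawn: `[BH3-:9][NH3+:7].C[C@H](c1c(F)c(F)c(F)c(F)c1F)[CH:1]=[O:4]>>[BH2:9][NH2:7].C[C@H](c1c(F)c(F)c(F)c(F)c1F)[CH2:1][OH:4]`. Two molecules stand on the left. The amine borane `[BH3-:9][NH3+:7]` has nothing on it but hydrogens: three on B9 and three on N7, with B9 and N7 joined to each other. As drawn, B9 bears a formal minus charge and N7 a formal plus charge. One hydrogen on B9 is called H9 here, and one on N7 is called H7. The aldehyde `C[C@@H]([CH:1]=[O:4])c1c(F)c(F)c(F)c(F)c1F` has its carbonyl carbon C1 double-bonded to O4, with one hydrogen on C1. O4 carries no further group. Next to C1 stands a stereocentre, a carbon that bears a methyl group, a hydrogen and a pentafluorophenyl group. That ring has six carbons: five carry a fluorine, and the sixth is joined to the stereocentre. None of the fluorines sits on a reacting atom.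

As drawn, from left to right, this step is a transfer of two hydrogens from an amine borane to a carbonyl group.

Two hydrogens move, one from each end of the amine borane. H9 sits on B9 on the left and on C1 on the right: B9-H9 breaks and the new bond H9-C1 forms. H7 sits on N7 on the left and on O4 on the right: H7-N7 breaks and the new bond H7-O4 forms. Two bonds break and two form, all in the same step. The boron end of the amine borane gives its hydrogen to the carbon of the carbonyl group, and the nitrogen end gives its hydrogen to the oxygen. C1-O4 drops to a single bond. The atoms that hand over or take up a hydrogen are B9, N7, C1 and O4.

Two products stand on the right. The alcohol `C[C@@H]([CH2:1][OH:4])c1c(F)c(F)c(F)c(F)c1F` has two hydrogens on C1 and the former H7 on O4. The methyl group, the hydrogen and the pentafluorophenyl group stay on the stereocentre, and no bond at that carbon changes. The aminoborane `[BH2:9][NH2:7]` keeps B9 and N7 joined, with two hydrogens on each, and the formal charges of the left side are gone.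

At B3LYP-D3(BJ)/def2-SVP in the gas phase: electronic energies, counted from the complex of the two partners; a bond's progress is the share made of its change in Wiberg bond order between the path's two ends. The barrier comes to 9.7 kcal/mol, the reaction energy to -19.6 kcal/mol. At the saddle point H7-O4 measures 1.37 Å (bond order 0.28), H9-C1 measures 1.42 Å (bond order 0.40), H7-N7 measures 1.14 Å (bond order 0.61) and B9-H9 measures 1.35 Å (bond order 0.54). On the mean the four forming and breaking bonds have come 36% of their way at the saddle point; the 97 steps of its class computed alike show a median of 38%, eight of ten between 35% and 41%: this step lies at the lower edge of that span, within a point of its end. These steps split at their median reaction energy, -15.3 kcal/mol: the more downhill half has its saddle points at a median of 38%, the other half at 39%: within a point of each other: in this class the two halves do not part; this step is of the more downhill half. Three classes computed alike, in the order of their median reaction energies, each with that median and with the median of how far the bonds have come at its saddle points: a 1,3-dipolar cycloaddition of a nitrile oxide to an alkyne, 118 steps: -76.2 kcal/mol, 18%; this step's class, 97 steps: -15.3 kcal/mol, 38%; a loss of dihydrogen from a five-membered ring (a 1,4-elimination across the ring), 128 steps: +10.1 kcal/mol, 47%. In this step's class the bonds have come within 3 points of the class's median in eight of ten or more of the steps: so much to allow for on a next step of the class.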